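Bonds to make and break, by label, in this step: `O=[C:9]=[CH:4]F.C[Si](C)(C)CC[CH:1]=[O:5]>>C[Si](C)(C)CC[C@H:1]1[C@H:4](F)[C:9](=O)[O:5]1`. As drawn, from left to right, this step is a [2+2] cycloaddition of a ketene with a carbonyl compound to a beta-lactone. C4-C1 has to form, carbon to carbon, and C9-O5 has to form, carbon to oxygen. Each of these two bonds joins an atom of one molecule to an atom of the other. C4-C9 drops to a single bond, and C1-O5 drops to a single bond. The left side holds two molecules. One is the ketene `O=[C:9]=[CH:4]F`, where C9 is the carbon that carries the oxygen and C4 is the carbon at the other end of the carbon-carbon double bond. The fluorine stands on C4, next to its one hydrogen. The other is the aldehyde `C[Si](C)(C)CC[CH:1]=[O:5]`, with C1 as the carbonyl carbon and O5 as the carbonyl oxygen. A chain of two methylene groups runs from C1 to a trimethylsilyl group. The right side holds one molecule, `C[Si](C)(C)CC[C@@H:1]1[O:5][C:9](=O)[C@H:4]1F`, and its ring has four members. O5 is the ring oxygen, and the ketene's oxygen stands outside the ring as a carbonyl oxygen on C9. On the product side C1 and C4 are both stereocentres, and the drawing fixes the configuration at each. The level is B3LYP-D3(BJ)/def2-SVP in the gas phase, for geometries and harmonic frequencies too; both reaction energies are taken between the separate, relaxed molecules of the two sides, the reactant side's energy being taken off the product side's; the class is one in which two molecules become one. This step's reaction energy: -44.6 kcal/mol in electronic energy, -39.9 kcal/mol with zero-point energy; the correction is +4.7 kcal/mol. Every vibration keeps some energy even at absolute zero, its zero-point energy; two molecules end as one, so free motion has turned into further vibrations, and the product side holds more zero-point energy. Class aside, over 22,029 computed steps in which two molecules become one, none larger than 28 non-hydrogen atoms, the middle one of the corrections is +4.5 kcal/mol; four in five stay between +3.4 kcal/mol and +5.6 kcal/mol; without a class to go by, the estimate is the electronic reaction energy plus 4.5 kcal/mol, give or take 1.1 kcal/mol. That count is mostly of cycloadditions, though, and a whole class of any kind can lie outside its margin. In this class by itself 383 steps are counted: a median correction of +4.8 kcal/mol, with four in five from +4.2 kcal/mol to +5.2 kcal/mol; this step's own correction lies inside that range. The class's rule gives a further step's reaction energy with zero-point energy as its electronic reaction energy plus 4.8 kcal/mol, give or take 0.6 kcal/mol (how far that range reaches from its median); it is the correction's spread that the margin measures: how accurate the reaction energy is at this level is another matter. The coarser rule, worked on this step, gives -40.1 kcal/mol where the calculation has -39.9 kcal/mol: 0.2 kcal/mol apart, inside the coarser rule's margin of 1.1 kcal/mol. Worked with the class's median, -44.6 kcal/mol plus 4.8 kcal/mol comes to -39.8 kcal/mol, 0.1 kcal/mol from the computed -39.9 kcal/mol, inside the class's margin of 0.6 kcal/mol; on this step the class's rule is the closer of the two.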